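What can be said before any calculation? Only what the drawing shows. `Clc1ccc([N:7]=[N+:8]=[N-:6])cc1` is a chain of three nitrogens: N7 carries the chlorophenyl ring, N8 stands in the middle, and N6 is the open end with no group on it. `CCO[C:3]#[CH:1]` has a triple bond between C3 and C1: C3 carries the ethoxy group through its oxygen, and C1 carries a hydrogen.

Which atoms must then meet? A ring can close only if each end of the azide bonds to one carbon of the triple bond, and that can be done in two ways. The substituted carbon at substituted nitrogen path is `Clc1ccc([N:7]=[N+:8]=[N-:6])cc1.CCO[C:3]#[CH:1]>>CCO[c:3]1[n:7](-c2ccc(Cl)cc2)[n:8][n:6][cH:1]1`: N7-C3 forms and N6-C1 forms, giving `CCOc1cnnn1-c1ccc(Cl)cc1`, with the ethoxy carbon bonded to the nitrogen that holds the aryl ring. The substituted carbon at terminal nitrogen path is `Clc1ccc([N:7]=[N+:8]=[N-:6])cc1.CCO[C:3]#[CH:1]>>CCO[c:3]1[n:6][n:8][n:7](-c2ccc(Cl)cc2)[cH:1]1`: N7-C1 forms and N6-C3 forms, giving `CCO[c:3]1[cH:1][n:7](-c2ccc(Cl)cc2)[n:8][n:6]1`, with the ethoxy carbon bonded to N6.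

What would one expect from these structures alone? The forecaster reasoned that the ethoxy group would push electron density through the triple bond onto C1. It thought that C1 would then be the nucleophilic end of the alkyne and C3 the more positive end. The forecaster expected the alkyne's filled orbital to donate into the azide's empty orbital. It reasoned that N6 would be the azide end that best accepts electrons. The matched pairing would thus be C1 with N6 and C3 with N7. The forecaster argued that the rival path would force C1 onto the poorer acceptor N7 and mismatch the charges. The forecaster expected that the substituted carbon at substituted nitrogen path would have the lower barrier. It also guessed a figure for the gap between the two barriers.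

Unless the sentence names something else, read every energy as electronic energy at ωB97M-V/def2-TZVP on geometries from B3LYP-D3(BJ)/def2-SVP in the gas phase and every barrier as measured from the separated molecules. The blind forecast that the substituted carbon at substituted nitrogen path would have the lower barrier holds: the barrier in electronic energy above the separated molecules at ωB97M-V/def2-TZVP//B3LYP-D3(BJ)/def2-SVP in the gas phase on the substituted carbon at substituted nitrogen path, 18.4 kcal/mol, is lower than that on the substituted carbon at terminal nitrogen path, 22.3 kcal/mol. On the size of the gap, the blind forecast of 3.0 kcal/mol for the gap by which the substituted carbon at substituted nitrogen path would lie below the other, both barriers taken in electronic energy above the separated molecules at ωB97M-V/def2-TZVP//B3LYP-D3(BJ)/def2-SVP in the gas phase, came out 0.9 kcal/mol too small, which counts as a hit.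

Counted as one difference, the barrier in electronic energy above the separated molecules at ωB97M-V/def2-TZVP//B3LYP-D3(BJ)/def2-SVP in the gas phase of the substituted carbon at terminal nitrogen path lies 3.9 kcal/mol above that of the substituted carbon at substituted nitrogen path. In the calculation, the substituted carbon at substituted nitrogen path is favoured over the substituted carbon at terminal nitrogen path, of the paths computed. What happens if the energies come straight from the geometry calculation? The barrier in electronic energy above the separated molecules at B3LYP-D3(BJ)/def2-SVP in the gas phase on the substituted carbon at substituted nitrogen path, 12.4 kcal/mol, is lower than that on the substituted carbon at terminal nitrogen path, 15.4 kcal/mol.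

A barrier alone leaves the structures unexamined. What has to be known next is what the saddle points look like, and for that by bond order is meant the Wiberg bond order in the IAO basis, by charge the IAO charge, at B3LYP-D3(BJ)/def2-SVP. On the substituted carbon at substituted nitrogen path the reacting atoms form a ring of five atoms at the transition state. The saddle point there shows 2.20 Å for N7-C3 and 2.19 Å for N6-C1 at the transition state of the substituted carbon at substituted nitrogen path. How far has each new bond come? N6-C1 and N7-C3 are about equally far along at the transition state of the substituted carbon at substituted nitrogen path.

Turning to the rival saddle point, N6-C3 at the transition state of the substituted carbon at terminal nitrogen path, 2.25 Å, is longer than N7-C1, 2.21 Å. Does that difference in length mean that one bond has come further? N7-C1 and N6-C3 are about equally far along at the transition state of the substituted carbon at terminal nitrogen path. And where do the saddle points stand along the path? The transition state is early in both paths.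

The products deserve one check too. The reaction energy in electronic energy between the separate, relaxed molecules of the two sides at ωB97M-V/def2-TZVP//B3LYP-D3(BJ)/def2-SVP in the gas phase on the substituted carbon at substituted nitrogen path, -77.8 kcal/mol, is higher than that on the substituted carbon at terminal nitrogen path, -79.1 kcal/mol.

What, then, separates the two saddle points in charge? At N7, the charge on N7 at the transition state of the substituted carbon at substituted nitrogen path, -0.17 e, and that at the transition state of the substituted carbon at terminal nitrogen path, -0.17 e, are about the same. At N6, the charge on N6 at the transition state of the substituted carbon at substituted nitrogen path, -0.13 e, is more positive than that at the transition state of the substituted carbon at terminal nitrogen path, -0.17 e. Does the charge on N6 at the transition state go along with the barrier here?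

In this pair the lower barrier in electronic energy above the separated molecules at ωB97M-V/def2-TZVP//B3LYP-D3(BJ)/def2-SVP in the gas phase goes with the less negative charge on N6 at the transition state.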